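`C=[CH:2][N:8](O)[O:3][CH3:7]`

Three bonds carry this step: C7-H7 breaks, N8-C2 breaks, and C2-H7 forms. The starting material `C=[CH:2][N:8](O)[O:3][CH3:7]` has a vinyl group on N8 through C2, a hydroxyl group on the same nitrogen, and a methoxy group whose oxygen O3 links N8 to the methyl carbon C7. H7 is one of the hydrogens on C7. It leaves that carbon and ends up on C2, while C2 lets go of N8. The vinyl group departs with the extra hydrogen as `C=C`. What stays is `[CH2-:7]/[O+:3]=[N:8]/O`, drawn with a positive formal charge on O3 and a negative one on C7, and with a double bond between N8 and O3. One neutral molecule has become two, and one of them is charge-separated as drawn.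

Before any energy comes in, the convention: energies are given in electronic energy at B3LYP-D3(BJ)/def2-SVP in the gas phase, unless something else is named, and a barrier is counted from the minimum at the reactant end of the path. The saddle point and the minima on both sides of it were optimised at B3LYP-D3(BJ)/def2-SVP; each of the other levels is a single point on those structures.

As a bench chemist I want to know what a quoted barrier is worth. How high is the climb for this hydrogen shift with loss of the vinyl group? How much does the number depend on the level named beside it? What does the dispersion term do to it?

The dispersion term comes up as the opening item: at B3LYP-D3(BJ)/def2-SVP, in electronic energy, the D3(BJ) dispersion term moves the barrier, counted from the minimum at the reactant end of the path, by 0.9 kcal/mol, which counts as about the same.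

Next the first of the two triple-zeta levels: set against B3LYP-D3(BJ)/def2-SVP, M06-2X/def2-TZVP//B3LYP-D3(BJ)/def2-SVP raises the barrier, counted from the minimum at the reactant end of the path, by 10.4 kcal/mol, both in electronic energy in the gas phase.

Then the second of them: set against B3LYP-D3(BJ)/def2-SVP, ωB97M-V/def2-TZVP//B3LYP-D3(BJ)/def2-SVP raises the barrier, counted from the minimum at the reactant end of the path, by 10.1 kcal/mol, both in electronic energy in the gas phase.

Now the barriers themselves, in the same order of levels: with the saddle point and the minima on both sides kept as optimised at B3LYP-D3(BJ)/def2-SVP, the barrier in electronic energy above the minimum at the reactant end of the path in the gas phase comes to 70.4 kcal/mol at B3LYP-D3(BJ)/def2-SVP, 71.3 kcal/mol at B3LYP/def2-SVP, 80.8 kcal/mol at M06-2X/def2-TZVP and 80.5 kcal/mol at ωB97M-V/def2-TZVP.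

What does the step cost between its two end points? For B3LYP-D3(BJ)/def2-SVP the calculation finds a reaction energy in electronic energy between the minima at the two ends of the path at B3LYP-D3(BJ)/def2-SVP in the gas phase that comes to 48.8 kcal/mol. With the dispersion term left out there is a reaction energy in electronic energy between the minima at the two ends of the path at B3LYP/def2-SVP//B3LYP-D3(BJ)/def2-SVP in the gas phase that comes to 47.6 kcal/mol. The single points that come next yield a reaction energy in electronic energy between the minima at the two ends of the path at M06-2X/def2-TZVP//B3LYP-D3(BJ)/def2-SVP in the gas phase that comes to 57.6 kcal/mol. The remaining level returns a reaction energy in electronic energy between the minima at the two ends of the path at ωB97M-V/def2-TZVP//B3LYP-D3(BJ)/def2-SVP in the gas phase that comes to 57.1 kcal/mol.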